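In `C[C:3]1=[C:8](C2CCCC2)[CH2:4]O[CH2:1]1>>C[c:3]1[c:8](C2CCCC2)[cH:4]o[cH:1]1.[H][H]`, a methyl group sits on C3 and a cyclopentyl group on C8, the two alkene carbons next to the reacting atoms C1 and C4. The step drawn here, read from left to right, is a loss of dihydrogen from a five-membered ring (a 1,4-elimination across the ring). The reactant `C[C:3]1=[C:8](C2CCCC2)[CH2:4]O[CH2:1]1` is a dihydrofuran, whose ring holds five atoms: one oxygen and four carbons. Its one ring double bond joins C8 and C3. Both reacting carbons, C1 and C4, are methylene carbons with only single bonds, and the ring oxygen stands between them. H1 is one of the two hydrogens on C1, and H4 is one of the two on C4. Neither comes from the methyl or the cyclopentyl group. The product side holds two molecules: the furan `C[c:3]1[cH:1]o[cH:4][c:8]1C1CCCC1` and dihydrogen, `[H][H]`. The C1-H1 and C4-H4 bonds break, and the new H4-H1 bond forms between the two departing hydrogens. In the furan, C1 and C4 each carry a single hydrogen. In the Kekulé drawing of the furan, C3-C1 rises to a double bond, C4-C8 rises to a double bond, and C8-C3 drops to a single bond. In that drawing all four ring carbons belong to a double bond. Energies, geometries and harmonic frequencies alike come from B3LYP-D3(BJ)/def2-SVP, gas phase; throughout this class one molecule becomes two; both reaction energies are taken between the separate, relaxed molecules of the two sides, the reactant side's energy being taken off the product side's. This step's reaction energy: 14.1 kcal/mol in electronic energy, 6.4 kcal/mol with zero-point energy; the correction is -7.7 kcal/mol. Zero-point energy is what vibrations hold even at absolute zero; one molecule ends as two, so some vibrations have turned into free motion, and the product side holds less zero-point energy. For the 8,144 computed steps of whatever class in which one molecule becomes two, the largest with 24 non-hydrogen atoms, the middle one of the corrections is -3.8 kcal/mol; four in five stay between -5.0 kcal/mol and -2.4 kcal/mol; without a class to go by, the estimate is the electronic reaction energy less 3.8 kcal/mol, give or take 1.4 kcal/mol. Within the class, over 210 counted steps, the correction has its median at -7.7 kcal/mol; -8.9 kcal/mol to -7.6 kcal/mol holds four of five; this step's own correction lies inside that range. The finer rule puts the reaction energy with zero-point energy of a further step of the class at its electronic reaction energy less 7.7 kcal/mol, margin 1.2 kcal/mol, as far as that range reaches from the median; it is the correction's spread that the margin measures: how accurate the reaction energy is at this level is another matter. For this step the count of molecules alone leads to 10.3 kcal/mol, the calculation to 6.4 kcal/mol: a gap of 3.9 kcal/mol, outside the count's margin of 1.4 kcal/mol. The class's rule on this step: 14.1 kcal/mol less 7.7 kcal/mol gives 6.4 kcal/mol, which is the computed value to the tenth; of the two the class's rule lands nearer.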